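The ring of atoms in which the bonds change is best read from the drawn step, `C=C[C:3]([CH:7]=[CH2:6])=[O:5].C1C[CH:2]=[CH:4]O1>>C=C[C:3]1=[CH:7][CH2:6][C@H:2]2CCO[C@H:4]2[O:5]1`: you walk it as C6, C7, C3, O5, C4, C2, six atoms in all. The step drawn here, read from left to right, is a hetero-Diels-Alder reaction of a heterodiene with an alkene. What are the molecules on the left? You have divinyl ketone, `C=C[C:3](=[O:5])[CH:7]=[CH2:6]`, a carbonyl group between two vinyl groups, and dihydrofuran, `[CH:2]1=[CH:4]OCC1`, a five-membered ring with one oxygen and one carbon-carbon double bond. Which atoms of the ketone react? C3 is the carbonyl carbon and O5 its oxygen; one vinyl group supplies C7, its inner carbon, and C6, its methylene end, and the other vinyl group is a substituent on C3. In the dihydrofuran, C4 is the alkene carbon that bears the ring oxygen, and C2 is its alkene partner. On the right you find one molecule, `C=C[C:3]1=[CH:7][CH2:6][C@H:2]2CCO[C@H:4]2[O:5]1`, with two rings sharing one bond: the five-membered ring and a new six-membered ring with O5 in it. What is new? C6-C2 forms, and O5-C4 forms. What else changes? C3-O5 drops to a single bond, C6-C7 drops to a single bond, C2-C4 drops to a single bond, and C7-C3 rises to a double bond. C4 ends up bearing two oxygens, O5 and the ring oxygen, and C2 and C4 are drawn as stereocentres in the product. A reaction energy here is the product side's energy less the reactant side's, taken between the separate, relaxed molecules of the two sides; throughout this class two molecules become one; a single level serves throughout, B3LYP-D3(BJ)/def2-SVP in the gas phase, for geometries and harmonic frequencies too. This step has an electronic reaction energy of -37.5 kcal/mol; with zero-point energy it stands at -32.4 kcal/mol: a correction of +5.1 kcal/mol. Every vibration keeps some energy even at absolute zero, its zero-point energy; where two molecules join, part of their translation and rotation turns into new vibrations, which add to the product side's zero-point energy. For the 22,029 computed steps of whatever class in which two molecules become one, the largest with 28 non-hydrogen atoms, the corrections have their median at +4.5 kcal/mol; +3.4 kcal/mol to +5.6 kcal/mol holds four in five; without a class to go by, the estimate is the electronic reaction energy plus 4.5 kcal/mol, give or take 1.1 kcal/mol. That margin comes from the classes counted, most of them cycloadditions, and holds less often outside them. For the 174 steps counted in this class alone the correction has a median of +5.3 kcal/mol and spans +4.9 kcal/mol to +6.0 kcal/mol in four cases of five; the step told here stands inside that range. The class's rule gives a further step's reaction energy with zero-point energy as its electronic reaction energy plus 5.3 kcal/mol, give or take 0.7 kcal/mol, that range's farthest reach from its median; both margins are on the correction between the two kinds of energy, neither on the level's own error. On this step the coarser rule gives -33.0 kcal/mol against -32.4 kcal/mol computed: 0.6 kcal/mol apart, inside the coarser rule's margin of 1.1 kcal/mol. The class's rule yields -37.5 kcal/mol plus 5.3 kcal/mol, that is -32.2 kcal/mol, and leaves 0.2 kcal/mol to the computed -32.4 kcal/mol: inside the class's margin of 0.7 kcal/mol; on this step the class's rule is the closer of the two.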